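I read the drawing before anything else. The diene is `C[C:6]1=[CH:3][CH:7]=[CH:9]C1`, a five-membered ring with a methyl group on C6. Its two ends are C6 and C9. The partner is an aldehyde, and I take the acetoxymethyl member to begin with: `CC(=O)OCC=O`. The whole reaction, with labels, is `C[C:6]1=[CH:3][CH:7]=[CH:9]C1.CC(=O)OC[CH:5]=[O:8]>>CC(=O)OC[C@H:5]1[C@:6]2(C)C[C@@H:9]([CH:7]=[CH:3]2)[O:8]1`. Two bonds form, C6-C5 and C9-O8. C5-O8, C3-C6 and C7-C9 each drop to a single bond. C3-C7 rises to a double bond.

Now the one change. The other aldehyde is `[O:8]=[CH:5]C(F)F`, the difluoromethyl member. The diene stays as it is. The varied group stands directly on C5, an atom that gains a bond. In the acetoxymethyl member, the carbon on C5 is a methylene that carries the ester oxygen. In the difluoromethyl member, the carbon on C5 carries two fluorines.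

What should that do? The forecaster reasoned that the two fluorines would pull strongly through a single bond. It expected the carbonyl to become markedly more electron-poor. The acetoxymethyl group should pull as well. The forecaster thought one oxygen would pull much more weakly than two fluorines. The forecaster concluded that the difluoromethyl member would have the lower barrier. The forecaster judged the size of the gap from what a step between a weakly and a strongly withdrawing neighbour of a carbonyl would be worth.

Energies now. Unless the sentence names something else, read every energy as electronic energy at ωB97M-V/def2-TZVP on geometries from B3LYP-D3(BJ)/def2-SVP in the gas phase and every barrier as measured from the separated molecules. The blind forecast that the difluoromethyl member would have the lower barrier holds: the barrier in electronic energy above the separated molecules at ωB97M-V/def2-TZVP//B3LYP-D3(BJ)/def2-SVP in the gas phase for the difluoromethyl member, 12.8 kcal/mol, is lower than that for the acetoxymethyl member, 18.6 kcal/mol. The blind forecast of 3.0 kcal/mol for the gap by which the difluoromethyl member would lie below the other, both barriers taken in electronic energy above the separated molecules at ωB97M-V/def2-TZVP//B3LYP-D3(BJ)/def2-SVP in the gas phase, came out 2.8 kcal/mol too small. Member against member, the barrier in electronic energy above the separated molecules at ωB97M-V/def2-TZVP//B3LYP-D3(BJ)/def2-SVP in the gas phase of the acetoxymethyl member lies 5.8 kcal/mol above that of the difluoromethyl member.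

I turn to the two transition states. Both are endo, each with the reacting atoms in a ring of six atoms. The charges are IAO charges and the bond orders are of Wiberg's kind, in the IAO basis, at B3LYP-D3(BJ)/def2-SVP. I begin at C5, the atom that carries the change. The calculation places 0.13 e on C5 at the transition state of the acetoxymethyl member and 0.11 e on C5 at the transition state of the difluoromethyl member. I widen the view to the other reacting atoms and the two forming bonds. Here the two members are about the same in the mean share of their change in bond order that the two forming bonds have made, the charge on C6, the charge on C9, the charge on O8 and the synchronicity, all at the transition state. Next I fix the position of the saddle point on the path: the transition state is central in both members.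

Then I go to where the step ends. The reaction energy in electronic energy between the separate, relaxed molecules of the two sides at ωB97M-V/def2-TZVP//B3LYP-D3(BJ)/def2-SVP in the gas phase for the difluoromethyl member, -18.6 kcal/mol, is lower than that for the acetoxymethyl member, -13.2 kcal/mol.

One more look at the two barriers, on the geometries' own footing. The barrier in electronic energy above the separated molecules at B3LYP-D3(BJ)/def2-SVP in the gas phase for the acetoxymethyl member, 15.6 kcal/mol, is higher than that for the difluoromethyl member, 8.5 kcal/mol.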